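`C[C:6](=[O:5])[C@H:8](C1OCCO1)[SiH:1](C)C>>C/[C:6]([O:5][SiH:1](C)C)=[CH:8]\C1OCCO1`

`C[C:6](=[O:5])[C@H:8](c1ccccn1)[SiH:1](C)C>>C/[C:6]([O:5][SiH:1](C)C)=[CH:8]\c1ccccn1`

The two reactions drawn here belong to one class: read from left to right, each is a 1,3-shift of a silyl group from carbon to oxygen.

The 1,3-dioxolan-2-yl member and the 2-pyridyl member share one frame: a methyl ketone with carbonyl carbon C6 and carbonyl oxygen O5, joined to the stereocentre C8. C8 carries one hydrogen and a dimethylsilyl group, whose silicon, Si1, holds one hydrogen and two methyl groups. In both reactions the Si1-O5 bond forms and the Si1-C8 bond breaks. C6-O5 drops to a single bond, and C8-C6 rises to a double bond.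

The one group that is changed is the remaining substituent on C8. It sits directly on an atom that loses a bond, and it stays attached to that atom from reactant to product. The 1,3-dioxolan-2-yl group is a saturated five-membered ring of three carbons and two oxygens, attached through the carbon between the two oxygens. The 2-pyridyl group is a six-membered ring of five carbons and one nitrogen, attached through the carbon beside the nitrogen. Each product is a silyl enol ether with the methyl group on C6 and the changed group and one hydrogen on C8.

The energies at both levels rest on the geometries optimised at B3LYP-D3(BJ)/def2-SVP; the zero of both barriers is the reactant at its lowest located minimum; electronic energy and the gas phase hold for every barrier here; two barriers that lie 1.0 kcal/mol or less apart count as too close to call.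

At B3LYP-D3(BJ)/def2-SVP the calculation gives 31.5 kcal/mol for the 1,3-dioxolan-2-yl member and 27.0 kcal/mol for the 2-pyridyl member; between the two lies a gap of 4.5 kcal/mol, the 2-pyridyl member being the lower.

The 1,3-dioxolan-2-yl member's barrier stands at 29.1 kcal/mol and the 2-pyridyl member's at 25.1 kcal/mol at ωB97M-V/def2-TZVP; the gap is 4.0 kcal/mol, and the lower barrier is the 2-pyridyl member's.

With the change of level the 1,3-dioxolan-2-yl member's barrier moves by -2.4 kcal/mol and the 2-pyridyl member's by -1.9 kcal/mol; the gap, the 2-pyridyl member's barrier less the 1,3-dioxolan-2-yl member's, goes from -4.5 kcal/mol to -4.0 kcal/mol: a move of 0.5 kcal/mol.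

Over 196 counted pairs, made of 185 reactions of this class, the same change of level moves a barrier by 3.4 kcal/mol in the median and a pair's gap by 0.4 kcal/mol, sizes without sign; eight of ten gaps move by 0.8 kcal/mol or less; counted over the 127 pairs whose gap is called at B3LYP-D3(BJ)/def2-SVP: the same order at ωB97M-V/def2-TZVP in 117, the other order in none, too close to call in 10; this pair is one of those counted.

If a further pair of this class is in question, the gap at B3LYP-D3(BJ)/def2-SVP stands for the gap at ωB97M-V/def2-TZVP, give or take 0.8 kcal/mol in eight cases of ten; the barriers themselves move at least twice as far: 3.4 kcal/mol in the median against 0.4 kcal/mol; what is counted is how the change of level carries through a pair, not the error of either level.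

For this pair the gap's move is 0.5 kcal/mol: within the 0.8 kcal/mol of eight in ten; the order of the two holds, with the 2-pyridyl member the lower at B3LYP-D3(BJ)/def2-SVP as at ωB97M-V/def2-TZVP.

How often such an estimate holds was counted on some computed cases of the class; for further cases it may hold less often.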